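Both paths begin from the same two molecules, the azide `C[N:6]=[N+:1]=[N-:2]` and the alkyne `C[C:5]#[C:3]C1CCC1`, and both build the same kind of skeleton from them. In each case the two end nitrogens of the azide, N6 and N2, bond to the two carbons of the triple bond, C5 and C3, while N1 stays between N6 and N2. As drawn, N1 bears the positive formal charge and N2 the negative one. Two bonds form on either path, and the reacting atoms form a ring of five atoms at the transition state. The ends of each partner carry different groups: N6 holds a methyl group and N2 holds none, while C5 holds a methyl group and C3 holds the cyclobutyl ring. Neither molecule is symmetric about its reacting ends, so two distinct products can be drawn.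

The fork therefore lies in the pairing of the ends. Path 1 is drawn as `C[N:6]=[N+:1]=[N-:2].C[C:5]#[C:3]C1CCC1>>C[n:6]1[n:1][n:2][c:3](C2CCC2)[c:5]1C`: N6-C5 and N2-C3 form, and the product `Cc1c(C2CCC2)nnn1C` has its two methyl groups on adjacent ring atoms. Path 2 is drawn as `C[N:6]=[N+:1]=[N-:2].C[C:5]#[C:3]C1CCC1>>C[n:6]1[n:1][n:2][c:5](C)[c:3]1C1CCC1`: N6-C3 and N2-C5 form, and in the product `C[c:5]1[n:2][n:1][n:6](C)[c:3]1C1CCC1` the cyclobutyl ring stands on the carbon bonded to N6. How far has each new bond come at the saddle point? Does one of the two run ahead of its partner? How high is each barrier? Does the pairing of the ends leave any mark on the charges?

Bond progress is the natural place to begin, and throughout, bond orders are Wiberg bond orders in the IAO basis and charges are IAO charges, at B3LYP-D3(BJ)/def2-SVP. On path 1, N6-C5 has covered 20% of the way to its product bond order at the transition state of path 1, and N2-C3 has covered 23% of the way to its product bond order. As for the balance between this pair, N2-C3 and N6-C5 are about equally far along at the transition state of path 1. On path 2, N6-C3 has covered 20% of the way to its product bond order at the transition state of path 2, and N2-C5 has covered 23% of the way to its product bond order. The same question put to this pair has a plain answer: N2-C5 and N6-C3 are about equally far along at the transition state of path 2. For the position along the reaction coordinate, the transition state is early in both paths.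

The energies of the two saddle points come next, and one convention applies to them: unless something else is named, barriers are counted from the separated molecules and given in electronic energy, in the gas phase, at ωB97M-V/def2-TZVP//B3LYP-D3(BJ)/def2-SVP. For this pair of transition states, the barrier in electronic energy above the separated molecules at ωB97M-V/def2-TZVP//B3LYP-D3(BJ)/def2-SVP in the gas phase on path 2, 20.6 kcal/mol, and that on path 1, 21.1 kcal/mol, are about the same. Put as a gap, the barrier in electronic energy above the separated molecules at ωB97M-V/def2-TZVP//B3LYP-D3(BJ)/def2-SVP in the gas phase of path 1 and that of path 2 lie 0.5 kcal/mol apart, which counts as about the same. On the question of a verdict, path 2 and path 1 lie too close to name a winner.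

What, then, of the charges at the two saddle points? At the azide's end nitrogens, the two paths are about the same in the charge on N6 and the charge on N2, all at the transition state. The alkyne carbons are the atoms left to inspect. Path 1 has C5 with a charge of -0.02 e at the transition state of path 1 and C3 with a charge of -0.07 e. Path 2 has C3 with a charge of -0.03 e at the transition state of path 2 and C5 with a charge of -0.05 e.

Beyond the saddle points lie the two products drawn above. For these, the reaction energy in electronic energy between the separate, relaxed molecules of the two sides at ωB97M-V/def2-TZVP//B3LYP-D3(BJ)/def2-SVP in the gas phase on path 1, -74.9 kcal/mol, is lower than that on path 2, -73.6 kcal/mol. One pair of barriers remains, from the method that supplied the geometries. Here, the barrier in electronic energy above the separated molecules at B3LYP-D3(BJ)/def2-SVP in the gas phase on path 2, 15.0 kcal/mol, and that on path 1, 15.5 kcal/mol, are about the same.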